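How far along its path does the saddle point of this step lie, and where does that place the step among steps of its class?

In `COC(=O)C[C@:2]1(C)[CH2:1][O:3][C:6]1=O>>COC(=O)C[C:2](C)=[C:6]=O.[CH2:1]=[O:3]`, C2 carries a methyl group and a side chain, a methylene group that leads on to a methyl ester group. C1 carries two hydrogens and nothing else. C6 carries a doubly bonded oxygen, and O3 carries no substituent, being bonded to C1 and C6 alone. C2 is drawn as a stereocentre, with four different groups on it. The left side is the single molecule `COC(=O)C[C@:2]1(C)[CH2:1][O:3][C:6]1=O`. Its ring holds four atoms, linked C2 to C1, C1 to O3, O3 to C6 and C6 back to C2. The right side holds two molecules, `COC(=O)CC(C)=C=O` and `C=O`, the second of them formaldehyde.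

As drawn, from left to right, this step is a [2+2] cycloreversion of a beta-lactone to a ketene and a carbonyl compound.

The account of the step comes from comparing the two sides atom by atom. Two bonds of the ring break, C2-C1 and O3-C6, and these stand on opposite sides of the ring. The other two ring bonds survive as links between the same atoms. C2-C6 rises to a double bond, which gives the ketene unit: C2 doubly bonded to C6, and C6 doubly bonded to its oxygen. C1-O3 rises to a double bond, and C1 with its two hydrogens and O3 make up the formaldehyde. One molecule therefore becomes two, and the atoms of the ring are shared out in pairs, C2 with C6 and C1 with O3. No hydrogen moves from one atom to another, and every species on both sides is drawn without formal charges. The methyl group and the side chain stay on C2 from start to end, and the doubly bonded oxygen stays on C6. In the ketene, C2 has three neighbours, the methyl group, the side chain and C6, and the stereocentre of the reactant is gone. The ester group at the end of the side chain is drawn the same in the reactant and in the ketene.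

A bond's progress is the share made of its change in Wiberg bond order from end to end of the path; the energies, electronic, in the gas phase, at B3LYP-D3(BJ)/def2-SVP, count from the minimum at the reactant end of the path. The barrier comes to 60.4 kcal/mol, the reaction energy to +33.5 kcal/mol. At the saddle point C2-C1 measures 2.20 Å (bond order 0.35) and O3-C6 measures 1.95 Å (bond order 0.32). There the two breaking bonds have come 68% of their way on the mean; in its class, 143 steps computed alike, the median is 62% and eight of ten lie between 55% and 68%: this step lies at the upper edge of that span, within a point of its end. Of these steps the half with a reaction energy of +25.4 kcal/mol or under has its saddle points at a median of 57%, the other half at 65%: in this class the bonds have come less far at the saddle points of the less uphill steps; this step is of the more uphill half. Its class beside two others computed alike, in the order of their median reaction energies; each gives that median and the median of how far the bonds have come at the saddle points: a 1,3-dipolar cycloaddition of an azomethine imine to an alkene, 120 steps: -37.5 kcal/mol, 31%; a loss of carbon dioxide from a beta-lactone ([2+2] cycloreversion to an alkene), 142 steps: -14.7 kcal/mol, 59%; this step's class, 143 steps: +25.4 kcal/mol, 62%. Eight of ten or more of the steps of this step's class keep within 7 points of its median; allow for as much on a next step of the class; less far the less uphill that next step is.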